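`[H]/[C-:3]=[CH:5]/[N:1](C)N=[NH2+]`

Let us begin with the bonds. N1-C5 breaks, and that is the only bond that is cut in this step. Beside it, C5-C3 goes from the double bond drawn in the reactant to the triple bond drawn in the product. Here is the whole step with its labels: `[H]/[C-:3]=[CH:5]/[N:1](C)N=[NH2+]>>[CH:3]#[CH:5].C/[N:1]=N\N`.

We read the reactant, `[H]/[C-:3]=[CH:5]/[N:1](C)N=[NH2+]`, from left to right. C3 carries a hydrogen and a formal negative charge, and it is joined to C5. C5 sits on N1, which also bears a methyl group and the next nitrogen of the chain. The terminal nitrogen at the other end of that chain holds the formal positive charge. When the two-carbon unit leaves N1, we are left with two neutral molecules, `C#C` and `C/[N:1]=N\N`, and in the second of them N1 is drawn with a double bond to its neighbouring nitrogen, whose double bond to the terminal nitrogen has dropped to a single bond.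

The saddle point and the minima on both sides of it come from an optimisation at B3LYP-D3(BJ)/def2-SVP; every other level we look at is a single point on those same structures. Before any energy goes on the board, we fix our convention: unless something else is named, an energy here is an electronic energy at B3LYP-D3(BJ)/def2-SVP in the gas phase, and a barrier is counted from the minimum at the reactant end of the path.

Now the questions. How high is the climb to the saddle point? How much does that number move when we change the level, and in which direction?

We take the shifts before the barriers themselves, one level after the other. In the calculation, going from B3LYP-D3(BJ)/def2-SVP to M06-2X/def2-TZVP//B3LYP-D3(BJ)/def2-SVP, in electronic energy in the gas phase, lowers the barrier, counted from the minimum at the reactant end of the path, by 2.0 kcal/mol. For the other single-point level, going from B3LYP-D3(BJ)/def2-SVP to ωB97M-V/def2-TZVP//B3LYP-D3(BJ)/def2-SVP, in electronic energy in the gas phase, lowers the barrier, counted from the minimum at the reactant end of the path, by 2.5 kcal/mol.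

With the shifts on the board, we write the barriers beside them, in the same order of levels: the barrier in electronic energy above the minimum at the reactant end of the path in the gas phase, always with the saddle point and the minima on both sides as optimised at B3LYP-D3(BJ)/def2-SVP, comes to 9.4 kcal/mol at B3LYP-D3(BJ)/def2-SVP, 7.4 kcal/mol at M06-2X/def2-TZVP and 7.0 kcal/mol at ωB97M-V/def2-TZVP.

What remains is the other end of the path, the pair of neutral fragments. How does the energy of the step come out at each of the three levels? At the geometry's own level we find a reaction energy in electronic energy between the minima at the two ends of the path at B3LYP-D3(BJ)/def2-SVP in the gas phase that comes to -18.2 kcal/mol. The next level in our order yields a reaction energy in electronic energy between the minima at the two ends of the path at M06-2X/def2-TZVP//B3LYP-D3(BJ)/def2-SVP in the gas phase that comes to -24.8 kcal/mol. The third column of the board takes a reaction energy in electronic energy between the minima at the two ends of the path at ωB97M-V/def2-TZVP//B3LYP-D3(BJ)/def2-SVP in the gas phase that comes to -24.7 kcal/mol.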